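`F[C@H:6]1[CH2:4][CH:1]=[N:3]1`

Fluorine sits on C6, next to both N3 and C4. C6 also carries one hydrogen and is drawn as a stereocentre. C4 is a methylene group with two hydrogens, and it links C6 to C1. C1 carries one hydrogen and a double bond to N3, and N3 closes back to C6 by a single bond. N3 has no hydrogen and no substituent. The drawn ring has four members, one of them nitrogen, and fluorine is its only substituent. The whole step as drawn: `F[C@H:6]1[CH2:4][CH:1]=[N:3]1>>F/[CH:6]=[N:3]\[CH:1]=[CH2:4]`.

The step drawn here, read from left to right, is a four-electron ring opening of a 1-azetine.

Now go through the labels on both sides. C4-C6 breaks. C4-C1 rises to a double bond. N3-C6 rises to a double bond. C1-N3 drops to a single bond. One bond breaks and none forms, and the ring is gone on the right-hand side. What is drawn there is an open chain running C6, N3, C1, C4, with fluorine on the C6 end and a methylene end at C4. Fluorine stays on C6, and N3 stays between C6 and C1 on both sides, so the atoms keep their neighbours apart from the lost link between C4 and C6. C6 on the right is drawn as a doubly bonded carbon with one fluorine and one hydrogen.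

The bond to watch along the path is C4-C6. For the energies: what follows is electronic energy at B3LYP-D3(BJ)/def2-SVP in the gas phase wherever nothing else is named, with each barrier counted from the minimum at the reactant end of the path. For the bonds: by bond order is meant the Wiberg bond order in the IAO basis, by charge the IAO charge.

Take C4-C6 in the ring: at 3% of the stretch of the path in which the bonds change the electronic energy at B3LYP-D3(BJ)/def2-SVP in the gas phase is 15.7 kcal/mol above the minimum at the reactant end of the path, with C4-C6 at 1.76 Å (bond order 0.92).

Where does the transition state lie? The transition state lies at 52% of the stretch of the path in which the bonds change. Is that early, central or late? Judged by how far the bond changes have come, the transition state is central.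

How high does the path go? The calculation gives a 40.6 kcal/mol barrier in electronic energy above the minimum at the reactant end of the path at B3LYP-D3(BJ)/def2-SVP in the gas phase. Beside it stands a 43.7 kcal/mol barrier in electronic energy above the minimum at the reactant end of the path at ωB97M-V/def2-TZVP//B3LYP-D3(BJ)/def2-SVP in the gas phase.

In how many stages does the path run? The path runs in one stage.

And where does the breaking bond C4-C6 reach the midpoint of its change? C4-C6 reaches half of its change at 54% of the stretch of the path in which the bonds change.

Then C4-C6 once more: at 73% of the stretch of the path in which the bonds change the electronic energy at B3LYP-D3(BJ)/def2-SVP in the gas phase is 35.0 kcal/mol above the minimum at the reactant end of the path, with C4-C6 at 2.26 Å (bond order 0.29).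

At 73% of that stretch the path is not yet at its end: the energy there lies 46.7 kcal/mol above the minimum at the product end of the path. The step has a -11.7 kcal/mol reaction energy in electronic energy between the minima at the two ends of the path at B3LYP-D3(BJ)/def2-SVP in the gas phase.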